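`CC(=O)[CH:2]=[N+:3]=[N-:7].C/[CH:1]=[CH:5]/C=O`

I start with the ring of five atoms in which everything happens: C2, N3, N7, C5, C1. Three of them come from the diazo ketone `CC(=O)[CH:2]=[N+:3]=[N-:7]`, namely C2, N3 and N7 in a row. Two come from the enal `C/[CH:1]=[CH:5]/C=O`, namely C1 and C5, joined by a double bond. C2 bears an acetyl group. C1 bears a methyl group, and C5 bears the aldehyde group.

Now the product, `CC(=O)[C@H:2]1[N:3]=[N:7][C@H:5](C=O)[C@H:1]1C`. I trace its ring. C2 is bonded to C1, and N7 is bonded to C5. Those are the two bonds that the reactants lack. I write them down: C2-C1 forms, N7-C5 forms. Inside the enal, C1-C5 drops to a single bond. Inside the diazo unit, C2-N3 drops to a single bond as well. The drawn double bond between the two nitrogens stays a double bond in the drawing, and I leave it there.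

What is open? How high is the barrier? Where on the path does the transition state lie? Which of the two new bonds has come further there? Does the path have an intermediate on it or a single stage?

I need conventions before I read anything. For the energies: unless something else is named, an energy here is an electronic energy at B3LYP-D3(BJ)/def2-SVP in the gas phase, and a barrier is counted from the complex of the two partners. For the bonds: the bond orders are of Wiberg's kind, in the IAO basis.

I walk the path from the reactant end. I look at the two gaps that have to close, the carbon-carbon one and the nitrogen-carbon one, on the way up. In the calculation, 27% into the stretch of the path in which the bonds change, the electronic energy at B3LYP-D3(BJ)/def2-SVP in the gas phase stands at 17.4 kcal/mol above the complex of the two partners; C2-C1 is 2.27 Å long (bond order 0.25), N7-C5 is 2.47 Å long (0.14).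

Next I want the top of the climb. On its place, the transition state comes at 40% of the stretch of the path in which the bonds change. For its character I commit to this: judged by how far the bond changes have come, the transition state is early. The computed path shows a barrier of 19.7 kcal/mol in electronic energy above the complex of the two partners at B3LYP-D3(BJ)/def2-SVP in the gas phase. A single-point energy on the same geometries yields a barrier of 21.1 kcal/mol in electronic energy above the complex of the two partners at ωB97M-V/def2-TZVP//B3LYP-D3(BJ)/def2-SVP in the gas phase.

Now the two new bonds at that top. As for their progress, at the transition state, N7-C5 is less advanced than C2-C1. I also want the midpoint of each bond's change. For the carbon-carbon bond, C2-C1 reaches half of its change at 42% of the stretch of the path in which the bonds change. For the nitrogen-carbon bond, N7-C5 reaches half of its change at 59% of that stretch.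

Is there a stop on the way? The calculation finds that the path has a single stage.

What remains is the product end. I look at the same two distances once more, and at where the energy stands against the starting complex. There, 96% into the stretch of the path in which the bonds change, the electronic energy at B3LYP-D3(BJ)/def2-SVP in the gas phase stands at 5.7 kcal/mol below the complex of the two partners; C2-C1 is 1.58 Å long (bond order 0.93), N7-C5 is 1.67 Å long (0.84).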